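Which groups sit at the reacting atoms of `COC(=O)C[N-:1]/[N+:6](C)=[N:9]/C.C[CH:5]=[CH2:7]>>COC(=O)C[N:1]1[N:6](C)[N:9](C)[C@H:5](C)[CH2:7]1`? N1 bears a methylene group that carries the methyl ester, N6 and N9 each bear a methyl group, C5 bears a methyl group, and C7 is a methylene end with no substituent.

As drawn, from left to right, this step is a 1,3-dipolar cycloaddition of an azimine to an alkene.

What is each molecule? On the left stand two. The azimine `COC(=O)C[N-:1]/[N+:6](C)=[N:9]/C` is an open chain of three nitrogens, N1, N6 and N9, with a formal negative charge on N1, a formal positive charge on N6 and a double bond between N6 and N9. The alkene `C[CH:5]=[CH2:7]` is propene, with its double bond between C5 and C7. On the right stands one molecule, `COC(=O)C[N:1]1[N:6](C)[N:9](C)[C@H:5](C)[CH2:7]1`, a ring of five atoms, N1, N6, N9, C5 and C7, with no formal charge.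

Which bonds are new, and which are gone? Two bonds form: N9-C5 and N1-C7. N9-N6 drops to a single bond, and C5-C7 drops to a single bond. No link between any two of these atoms is lost.

Which end goes to which? The methyl-bearing carbon C5 meets N9, and the methylene end C7 meets N1, the nitrogen on the ester side. C5 is drawn as a stereocentre on the product side.

In this class two molecules become one; the geometries, the harmonic frequencies and the energies all come from one level, B3LYP-D3(BJ)/def2-SVP in the gas phase; each reaction energy is the difference between the separate, relaxed molecules of the two sides: what the product side has, less what the reactant side has; 298.15 K, every species an ideal gas at 1 atm.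

For this step the calculation gives a reaction energy of -32.6 kcal/mol in electronic energy and of -15.3 kcal/mol in free energy: its correction is +17.3 kcal/mol.

By itself the entropy term is +14.0 kcal/mol: of two molecules' translation and rotation only one molecule's is left in the product; beside the entropy term stands +3.3 kcal/mol of zero-point energy and thermal enthalpy.

For the 22,021 computed steps of whatever class in which two molecules become one, the largest with 28 non-hydrogen atoms, the median of the corrections is +18.1 kcal/mol and four in five fall between +16.1 kcal/mol and +19.7 kcal/mol; for a similar step of a class not counted here: add 18.1 kcal/mol to its electronic reaction energy; margin 2.0 kcal/mol. That count is mostly of cycloadditions, though, and a whole class of any kind can lie outside its margin, often at about 15 kcal/mol.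

+19.0 kcal/mol is the median correction of 232 counted steps of this one class; four in five of them lie from +17.4 kcal/mol to +19.8 kcal/mol; the step told here stands under that range.

For a further step of the class: add 19.0 kcal/mol to its electronic reaction energy to obtain the one in free energy; margin 1.6 kcal/mol, that range's farthest reach from its median; it is the correction's spread that the margin measures: how accurate the reaction energy is at this level is another matter.

Worked on this step, the rule by the count of molecules gives -14.5 kcal/mol; computed: -15.3 kcal/mol; 0.8 kcal/mol apart, inside the count's margin of 2.0 kcal/mol.

By the class's rule the estimate is -32.6 kcal/mol plus 19.0 kcal/mol, or -13.6 kcal/mol: a gap of 1.7 kcal/mol to the computed -15.3 kcal/mol, outside that rule's margin of 1.6 kcal/mol; on this step the rule by the count of molecules is the closer of the two.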